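Question: in this step of a cyclic carbonyl oxide, which bonds change, how is the barrier corrected, and what margin belongs to a further step of its class?

In the reaction `N#CC1CCC[C:3](=[O+:8][O-:1])[CH2:4]CC1>>N#C[C@H]1CCC/[C:3]([O:8][OH:1])=[CH:4]\CC1`, the reacting atoms lie on an eight-membered carbon ring. The carbonyl oxide unit stands on the ring carbon C3, and it runs from C3 through O8 to the end oxygen O1. One ring neighbour of C3 is the methylene carbon C4, which bears H4. A cyano group stands on the ring carbon across from C3, with three methylene groups between the two on either side, and C4 is one of these.

The step drawn here, read from left to right, is a 1,4-shift of a hydrogen from the syn alkyl group of a carbonyl oxide to its end oxygen. Hydrogen shifts across the eight-membered ring were not computed, so the 1,4-shift is not shown to be the fastest path of this carbonyl oxide.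

In the reactant, O8 carries a positive formal charge and O1 a negative one; C3 and O8 share a double bond, and O8 and O1 a single bond. In the step, H4-O1 forms and H4-C4 breaks. C4-C3 rises to a double bond, and C3-O8 drops to a single bond. The product has lost both formal charges and has a new carbon-carbon double bond in the ring: C3 now bears a hydroperoxy group, a chain of O8 and O1 that ends in H4, and C4 now bears a single hydrogen.

The class here is one where one molecule passes through the saddle point; the barriers stand above the reactant at its lowest located minimum, and B3LYP-D3(BJ)/def2-SVP supplied energies, geometries and harmonic frequencies, for an ideal gas at 298.15 K and 1 atm. A free energy of activation holds more than the electronic barrier: the changes in zero-point energy and thermal enthalpy, and the entropy change times minus the temperature. In electronic energy the barrier is 14.4 kcal/mol, in free energy 12.4 kcal/mol: this step's correction comes to -2.0 kcal/mol. A median correction of -2.4 kcal/mol comes from 63 counted steps of the class; the range -3.4 kcal/mol to -2.0 kcal/mol covers four of five; the step told here lies at the upper end of that range. Take 2.4 kcal/mol off a further step's electronic barrier to estimate its barrier in free energy; of the class's counted steps at least four in five lay within the margin, 1.0 kcal/mol. On this step the rule predicts 12.0 kcal/mol, the calculation finds 12.4 kcal/mol, 0.4 kcal/mol away, inside the margin.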